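`C=[C:8]1[C-:2](O)[C@H:3](C)[N@H+:6]1N`

The bonds that change lie in a ring of four atoms at the saddle point: N6, C3, C2 and C8. The starting material `C=[C:8]1[C-:2](O)[C@H:3](C)[N@H+:6]1N` is itself drawn as a four-membered ring built from these same atoms. N6 carries a positive formal charge, a hydrogen and an amino group. C2 carries a negative formal charge and a hydroxyl group. C3 holds a methyl group, and C8 holds a methylene group outside the ring.

What has to happen to reach `C=[C:8](/[C:2](O)=[CH:3]\C)[NH:6]N`? One ring bond goes: N6-C3 breaks. The ring opens into a chain, and both formal charges vanish from the drawing. C2-C3 rises to a double bond. N6 stays attached to C8 and keeps its amino group, so the product is an open chain with two carbon-carbon double bonds, a hydroxyl group on C2 and a hydrazine unit on C8. The whole step reads `C=[C:8]1[C-:2](O)[C@H:3](C)[N@H+:6]1N>>C=[C:8](/[C:2](O)=[CH:3]\C)[NH:6]N`.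

For a chemist who wants to use such a result, two questions are open. How high is the climb to the saddle point? And how much does that figure move when the same structures are handed to another functional and another basis set?

A word on conventions comes before any figure: energies are given in electronic energy at B3LYP-D3(BJ)/def2-SVP in the gas phase, unless something else is named, and a barrier is counted from the minimum at the reactant end of the path. The saddle point and the minima on both sides were optimised at B3LYP-D3(BJ)/def2-SVP, and there the calculation gives a barrier of 11.6 kcal/mol in electronic energy above the minimum at the reactant end of the path at B3LYP-D3(BJ)/def2-SVP in the gas phase.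

Now the other levels, one functional after another. With the dispersion term left out, the calculation gives a barrier of 11.5 kcal/mol in electronic energy above the minimum at the reactant end of the path at B3LYP/def2-SVP//B3LYP-D3(BJ)/def2-SVP in the gas phase. The next functional comes with the triple-zeta basis set, and the result is a barrier of 15.0 kcal/mol in electronic energy above the minimum at the reactant end of the path at M06-2X/def2-TZVP//B3LYP-D3(BJ)/def2-SVP in the gas phase. The third functional, again with the triple-zeta basis set, yields a barrier of 14.9 kcal/mol in electronic energy above the minimum at the reactant end of the path at ωB97M-V/def2-TZVP//B3LYP-D3(BJ)/def2-SVP in the gas phase.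

What does opening the ring return in energy? At the level of the geometries the calculation gives a reaction energy of -62.1 kcal/mol in electronic energy between the minima at the two ends of the path at B3LYP-D3(BJ)/def2-SVP in the gas phase. In the same order as before, the single points give a reaction energy of -61.7 kcal/mol in electronic energy between the minima at the two ends of the path at B3LYP/def2-SVP//B3LYP-D3(BJ)/def2-SVP in the gas phase. Next comes a reaction energy of -60.5 kcal/mol in electronic energy between the minima at the two ends of the path at M06-2X/def2-TZVP//B3LYP-D3(BJ)/def2-SVP in the gas phase. The list closes with a reaction energy of -59.6 kcal/mol in electronic energy between the minima at the two ends of the path at ωB97M-V/def2-TZVP//B3LYP-D3(BJ)/def2-SVP in the gas phase.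

That leaves the shifts of the barrier against the level of the geometries, in the same order of levels. According to the calculation, going from B3LYP-D3(BJ)/def2-SVP to B3LYP/def2-SVP//B3LYP-D3(BJ)/def2-SVP, in electronic energy in the gas phase, moves the barrier, counted from the minimum at the reactant end of the path, by 0.1 kcal/mol, which counts as about the same. For the second functional, going from B3LYP-D3(BJ)/def2-SVP to M06-2X/def2-TZVP//B3LYP-D3(BJ)/def2-SVP, in electronic energy in the gas phase, raises the barrier, counted from the minimum at the reactant end of the path, by 3.4 kcal/mol. For the third functional, going from B3LYP-D3(BJ)/def2-SVP to ωB97M-V/def2-TZVP//B3LYP-D3(BJ)/def2-SVP, in electronic energy in the gas phase, raises the barrier, counted from the minimum at the reactant end of the path, by 3.3 kcal/mol.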